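What can be said about this barrier before anything is computed for this molecule? The starting point is the drawing. The reactant is `[H]/N=C(\C)[N:3](N)[O:9][CH3:4]`, and the product is `[H]/N=C(\C)[N+:3](N)([O-:9])[CH3:4]`. In the reactant, N3 carries three neighbours: the amidine carbon, an amino nitrogen and the oxygen O9. The carbon C4 hangs on O9. In the product the same carbon sits on N3, which now has four neighbours and a formal positive charge, while O9 is left with one neighbour and a formal negative charge. Two bonds change. C4-N3 forms. C4-O9 breaks. N3 and O9 stay bonded to one another throughout, so the carbon moves from one atom to its direct neighbour, and the reacting atoms form a ring of three atoms at the transition state.

With only that much in hand, the practical route is to look at related cases whose barriers have been worked out. What do the members share?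

The members of the class share this much: C4-N3 forms, and C4-O9 breaks, from one reactant molecule, in the RGD1 data set, computed anew at B3LYP-D3(BJ)/def2-SVP. Nothing else is shared by rule. The numbers of the class are counted over the 32 reactions of this class from the RGD1 data set that we have computed anew, each with a path of our own that joins its two ends.

Energies need a convention, and here it is: unless something else is named, an energy here is an electronic energy at ωB97M-V/def2-TZVP on geometries from B3LYP-D3(BJ)/def2-SVP in the gas phase, and a barrier is counted from the minimum at the reactant end of the path. How high do the barriers of this group lie? The middle of the distribution is a median barrier of the class of 52.5 kcal/mol in electronic energy above the minimum at the reactant end of the path. The spread around it is marked at one end by a 10th-percentile barrier of the class of 42.2 kcal/mol. At the other end stands a 90th-percentile barrier of the class of 74.7 kcal/mol.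

What does that give for the molecule at hand, and how good is such a figure? When the comparison with the calculation is made, the class card's estimate of 52.5 kcal/mol for the barrier in electronic energy above the minimum at the reactant end of the path at ωB97M-V/def2-TZVP//B3LYP-D3(BJ)/def2-SVP in the gas phase, made without this reaction, came out 22.6 kcal/mol too low. As a yardstick for the method itself, the same procedure applied across the group leaves a mean absolute error of 7.2 kcal/mol for the card's own estimate of the barrier in electronic energy (the median of the other members), each member left out in turn. In addition, for 28% of the members the left-out estimate lies within two kcal/mol of the calculated barrier.

Now the reaction's own energies. For the shift of C4 from O9 to N3, the calculation finds a barrier of 75.1 kcal/mol in electronic energy above the minimum at the reactant end of the path at ωB97M-V/def2-TZVP//B3LYP-D3(BJ)/def2-SVP in the gas phase. Where does the charge-separated product end up relative to the reactant? The path closes with a reaction energy of 15.2 kcal/mol in electronic energy between the minima at the two ends of the path at ωB97M-V/def2-TZVP//B3LYP-D3(BJ)/def2-SVP in the gas phase. As for where the saddle point lies along the way, the transition state is central.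

The lengths remain. How stretched is the breaking bond in the related cases? The group shows a median C4-O9 length of 1.76 Å at the transition states of the class, with a 10th-percentile C4-O9 length of 1.65 Å. Carried over to this molecule, the class card's estimate of 1.61 Å for C4-N3 at the transition state, made without this reaction, came out 0.20 Å too short. For the other bond, the class card's estimate of 1.71 Å for C4-O9 at the transition state, made without this reaction, came out 0.19 Å too short. The optimised saddle point of this reaction has C4-N3 at 1.81 Å and C4-O9 at 1.90 Å at the transition state.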